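Problem: for the rearrangement `N[C:5](=[O:3])[C@H:8](C=O)[CH3:9]>>N/[C:5]([O:3][CH3:9])=[CH:8]\C=O`, how high is the barrier above the reactant, and what is the reaction energy? The answer is wanted in the following convention. The data set of Grambow, Pattanaik and Green reports no path followed down from this saddle point; it checked that the motion of the imaginary mode fits the bonds that change. The saddle point and the energies at ωB97X-D3/def2-TZVP are the set's: electronic energies in the gas phase, each side as the set optimised it. Ours, at B3LYP-D3(BJ)/def2-SVP on the set's geometries, are the bond orders (Wiberg, IAO basis), the IAO charges and any energy named at that level.

Solution. The drawn structures show what changes. In the reactant the methyl carbon C9 is bonded to C8, the carbon that also carries the formyl group and the amide carbon C5. In the product the methyl carbon is bonded to the amide oxygen O3. Hence C9-O3 forms and C9-C8 breaks. C8-C5 rises to a double bond, and C5-O3 drops to a single bond. The reacting atoms C9, C8, C5 and O3 close a ring of four atoms at the transition state, so this is a shift of a methyl group within one molecule.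

How high should the barrier be? The forecaster reasoned that a methyl group migrates poorly, since it would have neither a lone pair nor a pi system to support the bridging arrangement. It reasoned that a small ring and an unfavourable orbital arrangement would add to the cost. The forecaster thought that the amide nitrogen and the formyl group would ease the shift somewhat, but it expected a barrier above those of ordinary thermal reactions. The calculation gives a barrier above the reactant that comes to 90.9 kcal/mol. On the barrier: the blind forecast of 72.0 kcal/mol for the barrier was 18.9 kcal/mol too low.

How long are the two partial bonds? The forecaster expected both to be long and alike, and it expected the contact to oxygen to be slightly the shorter because oxygen was thought to be the smaller atom. The saddle point shows lengths of 2.02 Å for C9-O3 and 2.35 Å for C9-C8 at the transition state. On the forming bond: the forecast of 1.96 Å for C9-O3 was 0.06 Å too short, which counts as a hit. On the breaking bond: the forecast of 2.06 Å for C9-C8 was 0.29 Å too short.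

For the two sides set against each other the calculation gives a 24.8 kcal/mol reaction energy. For the back reaction it gives a reverse barrier above the product that comes to 66.1 kcal/mol.

Answer: a barrier of 90.9 kcal/mol above the reactant at ωB97X-D3/def2-TZVP; a reaction energy of 24.8 kcal/mol at ωB97X-D3/def2-TZVP.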